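`c1ccc([C:4]#[N+:3][S-:9])cc1.COC[C:6]#[CH:8]>>COC[c:6]1[s:9][n:3][c:4](-c2ccccc2)[cH:8]1`

`Fc1ccccc1[C:4]#[N+:3][S-:9].COC[C:6]#[CH:8]>>COC[c:6]1[s:9][n:3][c:4](-c2ccccc2F)[cH:8]1`

The two reactions shown share their class: either one, taken from left to right as drawn, is a 1,3-dipolar cycloaddition of a nitrile sulfide to an alkyne.

One fluorine atom is the single change between the two structures: the phenyl member has a phenyl group on C4, and the 2-fluorophenyl member has a 2-fluorophenyl group on C4. On the left-hand side of each reaction stand two molecules. One is the nitrile sulfide, a chain of C4, N3 and S9, with a triple bond between C4 and N3, a single bond between N3 and S9, a formal plus charge on N3 and a formal minus charge on S9. The other is the alkyne, with a triple bond between C6 and C8; C8 carries a hydrogen and C6 a methoxymethyl group. On the right-hand side stands one molecule with a five-membered ring. That ring runs S9, N3, C4, C8, C6 and back to S9. Two bonds are new in both members: C4-C8 forms and S9-C6 forms. Gone are both triple bonds and both formal charges: C4 and N3 remain joined, as do C8 and C6, each pair by a bond of the ring. The changed group sits directly on C4, an atom whose bonds change, on both sides: at the end of the nitrile sulfide on the left, on the new ring on the right. The fluorine sits further off: C4 is bonded to one carbon of the aryl ring, and the fluorine to the neighbouring carbon.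

Structures are not part of the comparison: reactants and products are the gas-phase ones in both media; lower means more negative or less positive, and a lower member is named only where the two differ by more than 1.0 kcal/mol; the level B3LYP-D3(BJ)/def2-SVP and electronic energy are common to the four reaction energies; right-hand side less left-hand side, taken between the separate, relaxed molecules of the two sides: that is either member's reaction energy.

Taken in the gas phase, the reaction energy is -81.8 kcal/mol in the phenyl member's case and -83.3 kcal/mol in the 2-fluorophenyl member's; the two differ by 1.5 kcal/mol, with the 2-fluorophenyl member the lower.

In a conductor-like polarizable continuum model of acetonitrile, -78.6 kcal/mol is computed as the reaction energy of the phenyl member, -79.1 kcal/mol as that of the 2-fluorophenyl member; with a difference of 0.5 kcal/mol no lower member is named.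

The difference, the 2-fluorophenyl member's reaction energy less the phenyl member's, is what a formal exchange would cost or give: the 2-fluorophenyl member's reaction forwards together with the phenyl member's backwards.

Between the gas phase and the conductor-like model of acetonitrile the shifts in reaction energy are +3.2 kcal/mol for the phenyl member, +4.2 kcal/mol for the 2-fluorophenyl member; that takes the difference from -1.5 kcal/mol to -0.5 kcal/mol: a change of 1.0 kcal/mol.

Within the class (434 counted pairs from 325 reactions), by size, reaction energies shift by 3.4 kcal/mol in the median and differences change by 0.4 kcal/mol; eight in ten differences change by no more than 0.9 kcal/mol; ranking is possible in the gas phase for 229 pairs: in the conductor-like model of acetonitrile the ranking comes out the same in 196, opposite in 6, too close to call in 27; the pairs counted for the class include this pair.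

If a further pair from the class is to be judged, estimate the difference in the conductor-like model of acetonitrile by the one in the gas phase; eight times out of ten the two lie within 0.9 kcal/mol; of the 229 ranked pairs the ranking survives in 196; for a single reaction energy the median shift is 3.4 kcal/mol: at least twice a difference's 0.4 kcal/mol; agreement between the two settings is counted; the accuracy of the continuum model is a separate matter.

Held against that rule, this pair's difference changes by 1.0 kcal/mol, outside the rule's 0.9 kcal/mol; the 2-fluorophenyl member lies lower in the gas phase, while in the conductor-like model of acetonitrile no lower member can be named.

How often such an estimate holds was counted on some computed cases of the class; for further cases it may hold less often.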